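The reaction `Cl[C:8]1=[CH:5][C:3](=[O:9])[C:4](=[O:2])[O:10]1>>Cl[C:8]([CH:5]=[C:3]=[O:9])=[O:10].[C-:4]#[O+:2]` starts from a five-membered ring that holds one oxygen atom and two adjacent carbonyl groups. As drawn, from left to right, this step is a loss of carbon monoxide from a furan-2,3-dione to an alpha-oxoketene. C4 carries the carbonyl oxygen O2 and stands between the ring oxygen O10 and C3, which carries the carbonyl oxygen O9. O10 is also bonded to C8, which bears the chlorine and is joined by a double bond to C5, the carbon with the ring's one hydrogen. The two bonds that break, O10-C4 and C4-C3, are both bonds of C4; they open the ring and release C4 with O2 as carbon monoxide, in which C4-O2 rises to a triple bond. O10-C8 rises to a double bond, C5-C8 drops to a single bond and C3-C5 rises to a double bond. The open product `[O:9]=[C:3]=[CH:5][C:8](=[O:10])Cl` has an acyl chloride at C8 and a ketene unit at C3. Measured from the reactant at its lowest located minimum, the two barriers share one level, B3LYP-D3(BJ)/def2-SVP in the gas phase, which also gave geometries and harmonic frequencies; in this class one molecule passes through the saddle point. The zero-point energy is the vibrational energy left at absolute zero; the saddle point's share less the starting point's is added to the electronic barrier. This step's barrier is 17.6 kcal/mol in electronic energy and 15.1 kcal/mol with zero-point energy: a correction of -2.5 kcal/mol. -2.8 kcal/mol is the median correction over 337 of the class's steps, and -3.0 kcal/mol to -2.6 kcal/mol holds four in five of them; the step told here lies over that range. With 2.8 kcal/mol taken off, the electronic barrier met the barrier with zero-point energy within 0.2 kcal/mol in at least four of five counted steps; the same serves for a further step of the class. Checked on this step itself: 14.8 kcal/mol from the rule, 15.1 kcal/mol from the calculation, a distance of 0.3 kcal/mol, outside the margin.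

How often such an estimate holds was counted on some computed cases of the class; for further cases it may hold less often.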